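`CO[C:7]1=[CH:4][CH:2]=[CH:9]C1.N#C/[CH:5]=[CH:1]\C#N`

Let us start at the board with the bonds. C7-C5 forms and C9-C1 forms, and these are the two new bonds between `CO[C:7]1=[CH:4][CH:2]=[CH:9]C1` and `N#C/[CH:5]=[CH:1]\C#N`. Within the five-membered ring, C7-C4 drops to a single bond, C2-C9 drops to a single bond, and C4-C2 rises to a double bond. In the dinitrile, C5-C1 drops to a single bond. The methoxy group stands on C7, and a cyano group stands on each of C5 and C1. At the transition state the reacting atoms form a ring of six atoms, and the approach we look at is endo; the product is `CO[C@@]12C=C[C@@H](C1)[C@H](C#N)[C@@H]2C#N`.

How high is the saddle point, and what do we mean when we say "the barrier"? We fix a convention: the level is ωB97M-V/def2-TZVP//B3LYP-D3(BJ)/def2-SVP in the gas phase and the energies are given in electronic energy, unless something else is named; a barrier is counted from the separated molecules. With that convention the calculation gives a barrier of 7.9 kcal/mol in electronic energy above the separated molecules at ωB97M-V/def2-TZVP//B3LYP-D3(BJ)/def2-SVP in the gas phase.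

Now we walk through the kinds of energy. With the vibrational ground state included we have a barrier of 9.5 kcal/mol in electronic energy with zero-point energy above the separated molecules at ωB97M-V/def2-TZVP//B3LYP-D3(BJ)/def2-SVP in the gas phase. The thermal terms lead to a barrier of 8.9 kcal/mol in enthalpy above the separated molecules at ωB97M-V/def2-TZVP//B3LYP-D3(BJ)/def2-SVP in the gas phase. Next on the board comes a barrier of 22.6 kcal/mol in free energy (harmonic, 1 atm) above the separated molecules at ωB97M-V/def2-TZVP//B3LYP-D3(BJ)/def2-SVP in the gas phase. What does the treatment of the low modes do? With it we find a barrier of 23.0 kcal/mol in free energy (low modes after Grimme, 1 atm) above the separated molecules at ωB97M-V/def2-TZVP//B3LYP-D3(BJ)/def2-SVP in the gas phase. The standard state of a free energy for dissolved species is a fixed reference concentration of each species, in place of the fixed reference pressure used for a gas. In that state we write down a barrier of 21.1 kcal/mol in free energy (low modes after Grimme, 1 M) above the separated molecules at ωB97M-V/def2-TZVP//B3LYP-D3(BJ)/def2-SVP in the gas phase.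

What do other levels say on the same geometries? Side by side, the barrier in electronic energy above the separated molecules in the gas phase, always with the saddle point and the minima on both sides as optimised at B3LYP-D3(BJ)/def2-SVP, comes to 3.4 kcal/mol at B3LYP-D3(BJ)/def2-SVP, 2.4 kcal/mol at B3LYP-D3(BJ)/6-31G(d), 7.0 kcal/mol at B3LYP-D3(BJ)/def2-TZVP, 7.9 kcal/mol at M06-2X/def2-TZVP and 7.9 kcal/mol at ωB97M-V/def2-TZVP. Against the geometry's own level, going from B3LYP-D3(BJ)/def2-SVP to B3LYP-D3(BJ)/def2-TZVP//B3LYP-D3(BJ)/def2-SVP, in electronic energy in the gas phase, raises the barrier, counted from the separated molecules, by 3.6 kcal/mol. Likewise, going from B3LYP-D3(BJ)/def2-SVP to M06-2X/def2-TZVP//B3LYP-D3(BJ)/def2-SVP, in electronic energy in the gas phase, raises the barrier, counted from the separated molecules, by 4.5 kcal/mol.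

And the medium? For acetonitrile, going from the gas phase to a conductor-like polarizable continuum model of acetonitrile at B3LYP-D3(BJ)/def2-SVP, in electronic energy, lowers the barrier, counted from the separated molecules, by 1.4 kcal/mol. With the other model, going from the gas phase to the SMD (solvation model based on density) continuum model of acetonitrile at B3LYP-D3(BJ)/def2-SVP, in electronic energy, moves the barrier, counted from the separated molecules, by 0.5 kcal/mol, which counts as about the same. For toluene, going from the gas phase to the SMD (solvation model based on density) continuum model of toluene at B3LYP-D3(BJ)/def2-SVP, in electronic energy, moves the barrier, counted from the separated molecules, by 0.8 kcal/mol, which counts as about the same.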